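Ring first: at the saddle point the bonds change within six reacting atoms, in the reaction `[NH:2]=[CH2:4].C=[C:8]=[CH:3][CH2:9]N>>C=[C:8](/[CH:3]=[CH:9]\N)[CH2:4][NH2:2]`. In this step a carbon-carbon bond forms, a hydrogen-nitrogen bond forms, a carbon-hydrogen bond breaks, a carbon-carbon single bond becomes a double bond, a carbon-carbon double bond becomes a single bond and a carbon-nitrogen double bond becomes a single bond; the steps of its class, steps that start from two molecules, taken from a public data set and computed anew, all share this pattern of bonds between the same elements. The sorting looks at the changing bonds and at which of them share an atom, at nothing beyond in the molecules; the members hold up to 10 non-hydrogen atoms. Taking the molecules one at a time, `[CH2:4]=[NH:2]` is methanimine: N2 carries one hydrogen, C4 is a methylene end, and these two atoms share the double bond. The partner `C=[C:8]=[CH:3][CH2:9]N` is an allene with an aminomethyl tail. Its central carbon, C8, has a double bond to an unlabelled methylene end on one side and a double bond to C3 on the other. C3 carries one hydrogen and is linked to C9. C9 is a saturated carbon with an amino group and two hydrogens, and H9 is one of those two. Now the changes. The new bond C4-C8 forms between the imine carbon and the central allene carbon. C4-N2 drops to a single bond. C9-H9 breaks and N2-H9 forms. C8-C3 drops to a single bond, and C3-C9 rises to a double bond. New in `C=[C:8](/[CH:3]=[CH:9]\N)[CH2:4][NH2:2]`: C4 is a methylene carbon between C8 and N2, N2 bears two hydrogens, and C9 bears the amino group and one hydrogen, with its double bond to C3 drawn so that C8 and that amino group stand cis. In this class two molecules meet at the saddle point; its barriers here are measured from the separated molecules, at B3LYP-D3(BJ)/def2-SVP, on that level's own geometries and harmonic frequencies, each gas ideal at 1 atm, 298.15 K. To reach a free energy of activation the electronic barrier is corrected for zero-point energy, for thermal enthalpy and, through minus the temperature times its change, for entropy. This step has an electronic barrier of 20.7 kcal/mol; in free energy it stands at 32.3 kcal/mol: a correction of +11.6 kcal/mol. Two molecules become one unit at the saddle point, so free motion turns into vibration: the entropy term alone comes to +13.2 kcal/mol. The class is counted over 34 steps: their median correction is +11.7 kcal/mol, and four in five of them fall between +10.7 kcal/mol and +12.2 kcal/mol; the step told here lies inside that range. Adding 11.7 kcal/mol to the electronic barrier of each of these steps gave the one in free energy to within 1.0 kcal/mol in at least four cases in five: the margin to keep. 20.7 kcal/mol plus 11.7 kcal/mol makes 32.4 kcal/mol; computed: 32.3 kcal/mol; the gap, 0.1 kcal/mol, lies inside the margin. With the geometries unchanged, a better level, ωB97M-V/def2-TZVP, gives this step an electronic barrier of 29.3 kcal/mol.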